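As drawn, an acetyl group and a methyl group stand on one ring carbon of a cyclopentadiene, and an isopropoxy group stands on the ring two bonds away from that carbon: `CC(C)O[C:8]1=[CH:7][C@@:3](C)([C:6](C)=O)[CH:4]=[CH:1]1>>CC(C)O[C:8]1=[CH:1][CH:4]=[C:3](C)[C@@H:7]1[C:6](C)=O`. The step drawn here, read from left to right, is a [1,5]-sigmatropic shift of an acyl group around a cyclopentadiene ring. The reactant, `C[C:6](=O)[C@@:3]1(C)[CH:4]=[CH:1][C:8](OC(C)C)=[CH:7]1`, has a five-membered carbon ring, and going round it one meets C3, C4, C1, C8 and C7. C3 is the one saturated ring atom: it is a quaternary stereocentre, bonded in the ring to C4 and C7 and bearing the methyl group and the acetyl group, whose carbonyl carbon is C6. The other four ring atoms carry the two double bonds of the diene, C1-C4 and C7-C8, and the single bond C8-C1 links them. C1, C4 and C7 each bear one hydrogen, and C8 bears the isopropoxy group through its oxygen atom. The two ring neighbours of C3 thus differ: C7 lies next to the oxygen-bearing C8, and C4 lies next to C1, which carries hydrogen. The bond C6-C3 breaks and the new bond C6-C7 forms, so the acetyl group passes from C3 to its ring neighbour C7, with its carbonyl oxygen and its methyl group unchanged on C6. In the same step C3-C4 and C8-C1 each rise to a double bond, and C7-C8 and C1-C4 each drop to a single bond. The product, `C[C:6](=O)[C@H:7]1[C:3](C)=[CH:4][CH:1]=[C:8]1OC(C)C`, has its saturated ring atom at C7, which now bears hydrogen and the acetyl group and is the stereocentre as drawn; C3 bears the methyl group alone. Gas phase, electronic energies, barriers from the reactant at its lowest located minimum; the geometries come from B3LYP-D3(BJ)/def2-SVP. +0.3 kcal/mol: by so much this step's barrier moves from B3LYP/def2-SVP, 27.2 kcal/mol, to B3LYP-D3(BJ)/def2-SVP, 27.5 kcal/mol. Among the 60 steps of its class computed alike the median move is +0.3 kcal/mol; between -0.4 kcal/mol and +1.2 kcal/mol lie eight of ten: this step lies inside that span. The class's median move, +0.3 kcal/mol, is small: what counts on a next step of this class computed alike is the allowance: the barrier at B3LYP/def2-SVP with the median added came within 0.9 kcal/mol of the barrier at B3LYP-D3(BJ)/def2-SVP in eight of ten or more of these steps. Tried on this step: 27.5 kcal/mol expected, 27.5 kcal/mol found at B3LYP-D3(BJ)/def2-SVP: off by 0.0 kcal/mol, inside the allowance.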